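Bonds to make in `[CH:2]#[N+:1][O-:8].CC(=O)C1=CC(=O)[CH:5]=[CH:4]C1=O>>CC(=O)C1=CC(=O)[C@H:5]2[CH:2]=[N:1][O:8][C@H:4]2C1=O`: C2-C5 and O8-C4, two new bonds, and none is drawn as lost. C5-C4 drops to a single bond. C2-N1 is drawn triple on the left and double on the right. As drawn, from left to right, this step is a 1,3-dipolar cycloaddition of a nitrile oxide to an alkene.

Reading the partners: C2 carries one hydrogen, and O8 on N1 has the negative formal charge. C4 and C5 are two ring carbons that each carry one hydrogen, and each stands next to a ring carbonyl carbon. The ring's other double bond carries the acetyl group and stays as drawn. The product as drawn has a new five-membered ring fused to the six-membered ring.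

At the saddle point the reacting atoms form a ring of five atoms. That saddle point and the minima on both sides were optimised at B3LYP-D3(BJ)/def2-SVP, and every other level is a single point on those geometries. Open for me: how high is the barrier at the geometry's own level, what does each other level give, and how far apart do the numbers stand?

For everything below, the level is B3LYP-D3(BJ)/def2-SVP in the gas phase, the energies are given in electronic energy and a barrier is counted from the separated molecules, unless something else is named. The geometry's own level comes to a 6.1 kcal/mol barrier above the separated molecules, in electronic energy at B3LYP-D3(BJ)/def2-SVP in the gas phase.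

Three of the other levels share one functional and differ in basis set. The first of them has a 9.4 kcal/mol barrier above the separated molecules, in electronic energy at M06-2X/6-31G(d)//B3LYP-D3(BJ)/def2-SVP in the gas phase. The second has a 10.6 kcal/mol barrier above the separated molecules, in electronic energy at M06-2X/6-311+G(d,p)//B3LYP-D3(BJ)/def2-SVP in the gas phase. The third has a 13.0 kcal/mol barrier above the separated molecules, in electronic energy at M06-2X/def2-TZVP//B3LYP-D3(BJ)/def2-SVP in the gas phase.

Two levels remain, each with a functional of its own, both on the basis set of that third level. One has a 7.3 kcal/mol barrier above the separated molecules, in electronic energy at PBE0-D3(BJ)/def2-TZVP//B3LYP-D3(BJ)/def2-SVP in the gas phase. The other has a 10.2 kcal/mol barrier above the separated molecules, in electronic energy at ωB97M-V/def2-TZVP//B3LYP-D3(BJ)/def2-SVP in the gas phase.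

Now the other end of the step, the product set against the two reactants. The geometry's own level has a -33.8 kcal/mol reaction energy between the separate, relaxed molecules of the two sides, in electronic energy at B3LYP-D3(BJ)/def2-SVP in the gas phase. For the three levels sharing a functional, the calculation gives a -44.3 kcal/mol reaction energy between the separate, relaxed molecules of the two sides, in electronic energy at M06-2X/6-31G(d)//B3LYP-D3(BJ)/def2-SVP in the gas phase, a -40.8 kcal/mol reaction energy between the separate, relaxed molecules of the two sides, in electronic energy at M06-2X/6-311+G(d,p)//B3LYP-D3(BJ)/def2-SVP in the gas phase and a -38.0 kcal/mol reaction energy between the separate, relaxed molecules of the two sides, in electronic energy at M06-2X/def2-TZVP//B3LYP-D3(BJ)/def2-SVP in the gas phase. The remaining two have a -39.3 kcal/mol reaction energy between the separate, relaxed molecules of the two sides, in electronic energy at PBE0-D3(BJ)/def2-TZVP//B3LYP-D3(BJ)/def2-SVP in the gas phase and a -41.6 kcal/mol reaction energy between the separate, relaxed molecules of the two sides, in electronic energy at ωB97M-V/def2-TZVP//B3LYP-D3(BJ)/def2-SVP in the gas phase.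

Back to the saddle point, for the distance of each barrier from the geometry's own level, with the levels in the same order. Taking the shared functional, set against B3LYP-D3(BJ)/def2-SVP, M06-2X/6-31G(d)//B3LYP-D3(BJ)/def2-SVP raises the barrier, counted from the separated molecules, by 3.3 kcal/mol; both barriers are in electronic energy in the gas phase. Next, set against B3LYP-D3(BJ)/def2-SVP, M06-2X/6-311+G(d,p)//B3LYP-D3(BJ)/def2-SVP raises the barrier, counted from the separated molecules, by 4.5 kcal/mol; both barriers are in electronic energy in the gas phase. Then, set against B3LYP-D3(BJ)/def2-SVP, M06-2X/def2-TZVP//B3LYP-D3(BJ)/def2-SVP raises the barrier, counted from the separated molecules, by 6.9 kcal/mol; both barriers are in electronic energy in the gas phase. Turning to the other two functionals, set against B3LYP-D3(BJ)/def2-SVP, PBE0-D3(BJ)/def2-TZVP//B3LYP-D3(BJ)/def2-SVP raises the barrier, counted from the separated molecules, by 1.2 kcal/mol; both barriers are in electronic energy in the gas phase. And finally, set against B3LYP-D3(BJ)/def2-SVP, ωB97M-V/def2-TZVP//B3LYP-D3(BJ)/def2-SVP raises the barrier, counted from the separated molecules, by 4.1 kcal/mol; both barriers are in electronic energy in the gas phase.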